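Student: What happens, bond by bond, in this step: `CC[C:3]#[N+:4][O-:5].CC[C:1](C)=[S:7]>>CC[C:3]1=[N:4][O:5][C@@:1](C)(CC)[S:7]1`?

Tutor: Two bonds have to form, C3-S7 and O5-C1. No bond breaks outright: C3-N4 is drawn triple on the left and double on the right, and S7-C1 drops to a single bond. The product is a ring of five atoms: C3, N4, O5, C1 and S7. The step drawn here, read from left to right, is a 1,3-dipolar cycloaddition of a nitrile oxide to a thiocarbonyl group. Now name the molecules: partner A is `CC[C:3]#[N+:4][O-:5]`, which bears C3, N4 and O5, and partner B is `CC[C:1](C)=[S:7]`, which bears C1 and S7.

Look next at what sits on the reacting atoms. An ethyl group stands on C3, and C1 bears a methyl and an ethyl group. Partner A is drawn with a formal positive charge on N4 and a formal negative charge on O5, while the product is drawn with no formal charges. The oxygen end of partner A has to meet C1, and its carbon end has to meet S7.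

Which pairing of filled and empty frontier orbitals lies closer in energy? Between these two partners, the gap from the HOMO of partner B to the LUMO of partner A at B3LYP-D3(BJ)/def2-SVP, 6.3 eV, is larger than the gap from the HOMO of partner A to the LUMO of partner B at B3LYP-D3(BJ)/def2-SVP, 4.9 eV.

How long are the two new bonds at the transition state? The optimised structure has lengths of 2.49 Å for C3-S7 and 2.28 Å for O5-C1 at the transition state. For comparison, the closed ring has C3-S7 measuring 1.78 Å at the product end of the path and O5-C1 measuring 1.44 Å.

Lengths alone leave open how much bonding exists at that point, and for this we turn to electron counts between atoms. Here, by bond order is meant the Wiberg bond order in the IAO basis, by charge the IAO charge, at B3LYP-D3(BJ)/def2-SVP. How far has each new bond come? The bond order of C3-S7 at the transition state, 0.25, and that of O5-C1, 0.23, are about the same. On average the two forming bonds stand at 24% of their change in bond order at the transition state, and at the transition state, C3-S7 and O5-C1 are about equally far along. And the bonds inside the partners? Here the calculation has a C3-N4 bond order of 2.19 at the transition state, an S7-C1 bond order of 1.57 and an N4-O5 bond order of 1.37.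

Where between reactant and product does this point lie? This is an early transition state, and the path runs in one stage.

What motion carries the structure across? The saddle point has a single imaginary frequency of 315i cm-1, and C3-S7 makes up 54% of the stretching of the two forming bonds in the imaginary mode.

Now the energies, which need a convention: unless the sentence names something else, read every energy as free energy (harmonic, 1 M) at ωB97M-V/def2-TZVP on geometries from B3LYP-D3(BJ)/def2-SVP in the gas phase and every barrier as measured from the complex of the two partners. How high is the climb from the complex? The calculation gives a barrier of 12.4 kcal/mol above the complex of the two partners, in free energy (harmonic, 1 M) at ωB97M-V/def2-TZVP//B3LYP-D3(BJ)/def2-SVP in the gas phase. And where does the step end, once the ring is closed? The path finishes with a reaction energy of -34.4 kcal/mol between the minima at the two ends of the path, in free energy (harmonic, 1 M) at ωB97M-V/def2-TZVP//B3LYP-D3(BJ)/def2-SVP in the gas phase.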